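The groups on and next to the reacting atoms can be read from the step as drawn: `C[S@@:6](=[O:1])[CH2:7][CH2:8]c1ccc(C#N)cc1>>C[S:6][OH:1].N#Cc1ccc([CH:8]=[CH2:7])cc1`. The step drawn here, read from left to right, is a sulfoxide syn elimination. The reactant side holds one molecule, `C[S@@:6](=[O:1])[CH2:7][CH2:8]c1ccc(C#N)cc1`, a methyl sulfoxide in which S6 is drawn with a defined configuration. O1 stands on S6, and a two-carbon chain links S6 to an aryl ring. C7, the methylene carbon of that chain next to sulfur, is bonded to S6. C8, the benzylic methylene carbon, carries H8 and the ring, which bears a cyano group para to the chain. The atoms that carry H8 and O1 are therefore linked through C7. The product side holds two molecules. One, `C[S:6][OH:1]`, is methanesulfenic acid, and the other, `N#Cc1ccc([CH:8]=[CH2:7])cc1`, is a cyano-substituted styrene. The new bond is H8-O1, which places the hydrogen on oxygen. Two bonds are gone: C8-H8 and C7-S6. C8-C7 rises to a double bond, and this is the vinyl group of the styrene. The sulfur-oxygen bond, drawn double in the sulfoxide, is drawn single in the acid. S6 bears no configuration mark on the product side.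

For both reaction energies the reactant side's energy is taken off the product side's: a difference between the separate, relaxed molecules of the two sides; the class is one in which one molecule becomes two; energies, geometries and harmonic frequencies alike come from B3LYP-D3(BJ)/def2-SVP, gas phase. The correction of this step is -2.9 kcal/mol: its reaction energy is 11.0 kcal/mol in electronic energy and 8.1 kcal/mol with zero-point energy. Zero-point energy is what vibrations hold even at absolute zero; two molecules made from one have fewer vibrations together than the one had. Taking every class together, over 8,144 computed steps in which one molecule becomes two, none larger than 24 non-hydrogen atoms, the corrections centre on a median of -3.8 kcal/mol, with four in five between -5.0 kcal/mol and -2.4 kcal/mol; for a step whose class is not counted, that gives: electronic reaction energy less 3.8 kcal/mol, margin 1.4 kcal/mol. In this one class 93 steps are counted: median correction -2.9 kcal/mol, four fifths of them between -3.2 kcal/mol and -2.5 kcal/mol; this step lies inside that range. To estimate the reaction energy with zero-point energy of a further step of this class, take 2.9 kcal/mol off its electronic reaction energy and allow 0.4 kcal/mol, as far as that range reaches from the median; it is the correction's spread that the margin measures: how accurate the reaction energy is at this level is another matter. For this step the count of molecules alone leads to 7.2 kcal/mol, the calculation to 8.1 kcal/mol: a gap of 0.9 kcal/mol, inside the count's margin of 1.4 kcal/mol. The class's rule on this step: 11.0 kcal/mol less 2.9 kcal/mol gives 8.1 kcal/mol, which is the computed value to the tenth; the nearer estimate is the class's. Oxidised sulfur needs a larger basis than def2-SVP. This step's electronic reaction energy is better taken from ωB97M-V/def2-TZVP, which on the same geometries gives +18.3 kcal/mol.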